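How much of the new ring exists at the saddle point, and what does the climb to it cost? We start at the board with the drawn step: `COC(=O)[C:3]#[N+:1][S-:5].CN(c1ccccc1)[C:4]#[N:7]>>COC(=O)[c:3]1[n:1][s:5][c:4](N(C)c2ccccc2)[n:7]1`. As drawn, from left to right, this step is a 1,3-dipolar cycloaddition of a nitrile sulfide to a cyano group. Partner A is `COC(=O)[C:3]#[N+:1][S-:5]`, which bears N1, C3 and S5, and partner B is `CN([C:4]#[N:7])c1ccccc1`, which bears C4 and N7.

Let us read the drawing. C3 carries the ester group, and N1 stands between C3 and S5, with a formal plus on N1 and a formal minus on S5. C4 carries a nitrogen with a methyl and a phenyl group, and N7 is the terminal atom of the cyano group. Two bonds form, C3-N7 and S5-C4. C3-N1 and N7-C4 are drawn triple in the partners, and each stands in the ring of the product. That product holds a five-membered ring. So our questions are on the board: how far has each new bond come at the saddle point, what has happened to the two triple bonds, which partner gives electrons, and what does it cost to bend each partner into shape?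

We begin with the distances. The optimised transition state has lengths of 1.99 Å for C3-N7 and 2.92 Å for S5-C4 at the transition state. In the product we find C3-N7 at 1.37 Å at the product end of the path and S5-C4 at 1.77 Å. Next we want bond orders, and by bond order is meant the Wiberg bond order in the IAO basis, by charge the IAO charge, at B3LYP-D3(BJ)/def2-SVP. Then C3-N7 has covered 27% of the way to its product bond order at the transition state, and S5-C4 has covered 14% of the way to its product bond order. Read directly, the bond order of S5-C4 at the transition state, 0.15, is smaller than that of C3-N7, 0.33. The two triple bonds stand at C3-N1 with a bond order of 2.13 at the transition state and N7-C4 with a bond order of 2.51. The two forming bonds have made 20% of their change in bond order on average, and the saddle point is early. The path runs in one stage.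

Now the electrons: which way do they go between the partners? Here partner B has given up 0.10 e of charge at the transition state, and partner A has taken up 0.10 e of charge at the transition state. The gap from the HOMO of partner B to the LUMO of partner A at B3LYP-D3(BJ)/def2-SVP, 3.8 eV, is smaller than the gap from the HOMO of partner A to the LUMO of partner B at B3LYP-D3(BJ)/def2-SVP, 5.9 eV.

We come to the height. The setting, unless another is named: electronic energy, ωB97M-V/def2-TZVP//B3LYP-D3(BJ)/def2-SVP, the gas phase, with a barrier measured from the complex of the two partners. On that footing the calculation arrives at a barrier of 17.0 kcal/mol above the complex of the two partners, in electronic energy at ωB97M-V/def2-TZVP//B3LYP-D3(BJ)/def2-SVP in the gas phase. What does each partner pay to be bent into shape? The electronic distortion energy of partner B at B3LYP-D3(BJ)/def2-SVP in the gas phase, 3.7 kcal/mol, is smaller than that of partner A, 14.5 kcal/mol. The 14.5 kcal/mol of electronic energy to distort partner A, the 3.7 kcal/mol of electronic energy to distort partner B and the electronic interaction energy of -13.4 kcal/mol between them add up to the barrier of 4.8 kcal/mol in electronic energy above the separated molecules at B3LYP-D3(BJ)/def2-SVP in the gas phase.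

And where does the step end? The path closes on a reaction energy that comes to -58.4 kcal/mol between the minima at the two ends of the path, in electronic energy at ωB97M-V/def2-TZVP//B3LYP-D3(BJ)/def2-SVP in the gas phase.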